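Read from the structures in `FC(F)[C:4]#[N+:9][S-:3].CC(C)(C)[C:5]#[CH:2]>>CC(C)(C)[c:5]1[s:3][n:9][c:4](C(F)F)[cH:2]1`, a difluoromethyl group sits on C4, a tert-butyl group sits on C5, and a hydrogen sits on C2. As drawn, from left to right, this step is a 1,3-dipolar cycloaddition of a nitrile sulfide to an alkyne. The left-hand molecule, `FC(F)[C:4]#[N+:9][S-:3]`, is a chain of three reacting atoms, C4, N9 and S3: C4 and N9 share a triple bond, N9 carries a formal positive charge, and the terminal S3 carries a formal negative charge. The right-hand molecule, `[CH:2]#[C:5]C(C)(C)C`, is a terminal alkyne whose triple bond joins C2 and C5. The product side holds one neutral molecule, `CC(C)(C)[c:5]1[cH:2][c:4](C(F)F)[n:9][s:3]1`, an isothiazole, with a five-membered ring of three carbon atoms, one sulfur atom and one nitrogen atom. Two bonds are new on the product side: C4-C2 forms between the chain's carbon end and the hydrogen-bearing alkyne carbon, and S3-C5 forms between the chain's sulfur end and the alkyne carbon that bears the tert-butyl group. No pair of atoms bonded on the reactant side is parted on the product side. With the ring written in alternating bonds, C4-N9 is a triple bond on the left and a double bond on the right, and C2-C5 shows the same change from triple to double.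

In this class two molecules become one; geometries, harmonic frequencies and energies are all computed at B3LYP-D3(BJ)/def2-SVP in the gas phase; each reaction energy is the difference between the separate, relaxed molecules of the two sides: what the product side has, less what the reactant side has; free energies are for ideal gases at 298.15 K, each species at 1 atm. In electronic energy the reaction energy is -90.5 kcal/mol, in free energy -73.2 kcal/mol: this step's correction comes to +17.3 kcal/mol. Two molecules end as one, so free motion has turned into vibration: the entropy term alone comes to +14.2 kcal/mol; zero-point energy and thermal enthalpy make up the other +3.1 kcal/mol of the correction. Over 22,021 computed steps of every class in which two molecules become one (up to 28 non-hydrogen atoms), the middle one of the corrections is +18.1 kcal/mol; four in five stay between +16.1 kcal/mol and +19.7 kcal/mol; for a step whose class is not counted, that gives: electronic reaction energy plus 18.1 kcal/mol, margin 2.0 kcal/mol. The margin is too narrow for some kinds of joining, though, whose correction is only about 15 kcal/mol. Among 396 counted steps of this class the median correction is +17.4 kcal/mol; +15.9 kcal/mol to +19.4 kcal/mol holds four in five; this step's own correction lies inside that range. The class's rule gives a further step's reaction energy in free energy as its electronic reaction energy plus 17.4 kcal/mol, give or take 2.0 kcal/mol, as far as that range reaches from the median; the margins told here describe the correction's spread, not the reaction energy's accuracy. Worked on this step, the rule by the count of molecules gives -72.4 kcal/mol; computed: -73.2 kcal/mol; 0.8 kcal/mol apart, inside the count's margin of 2.0 kcal/mol. The class's rule yields -90.5 kcal/mol plus 17.4 kcal/mol, that is -73.1 kcal/mol, and leaves 0.1 kcal/mol to the computed -73.2 kcal/mol: inside the class's margin of 2.0 kcal/mol; of the two the class's rule lands nearer.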